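Both reactions start from the same small partner, `CC(C)=[O+][O-]`, and both thiols carry their sulfur on a three-membered carbon ring. The bond changes are the same as well. Drawn with labels, the acetoxymethyl reaction is `C[C:4](C)=[O+:5][O-:2].CC(=O)OCC1([SH:1])CC1>>CC(=O)OCC1([S:1][C:4](C)(C)[O:5][OH:2])CC1`, and the methoxymethyl reaction is `C[C:4](C)=[O+:5][O-:2].COCC1([SH:1])CC1>>COCC1([S:1][C:4](C)(C)[O:5][OH:2])CC1`. In each one, two bonds form, C4-S1 and O2-H1, while S1-H1 breaks and C4-O5 drops to a single bond.

What differs is one group on the ring carbon that bears S1. The thiol `CC(=O)OCC1([SH:1])CC1` has an acetoxymethyl group there, and the thiol `COCC1([SH:1])CC1` has a methoxymethyl group. Both groups begin with the same methylene and the same oxygen, and the swap of acetyl for methyl sits on that oxygen, out at the end of the side chain. No atom that gains or loses a bond carries the change. The ring carbon next to S1 holds the side chain, and that carbon keeps all its bonds.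

Does a swap out on the side chain reach the barrier at all? If it does, which of the bonds around S1 shows it, and does the charge on the sulfur differ?

For the energies, the setting, unless another is named: electronic energy, ωB97M-V/def2-TZVP//B3LYP-D3(BJ)/def2-SVP, the gas phase, with a barrier measured from the separated molecules. In the calculation, going from the methoxymethyl member to the acetoxymethyl member lowers the barrier in electronic energy above the separated molecules at ωB97M-V/def2-TZVP//B3LYP-D3(BJ)/def2-SVP in the gas phase by 1.8 kcal/mol, from -2.6 kcal/mol to -4.4 kcal/mol. Also computed, the barrier in electronic energy above the separated molecules at B3LYP-D3(BJ)/def2-SVP in the gas phase for the methoxymethyl member, -9.7 kcal/mol, is higher than that for the acetoxymethyl member, -11.0 kcal/mol.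

For the two transition states, by bond order is meant the Wiberg bond order in the IAO basis, by charge the IAO charge, at B3LYP-D3(BJ)/def2-SVP. Where do they lie along the path? The transition state is early in both members.

Of the reacting atoms, S1 stands next to the ring carbon that carries the group. The new bond at that atom is the one to look at next: how long is C4-S1 at the transition state? C4-S1 at the transition state of the methoxymethyl member, 2.77 Å, is shorter than that bond at the transition state of the acetoxymethyl member, 2.87 Å.

Then comes the hydrogen, which leaves S1 for O2. How close has it come to its new partner? O2-H1 at the transition state of the acetoxymethyl member, 1.37 Å, is shorter than that bond at the transition state of the methoxymethyl member, 1.42 Å.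

Within each member, how do the two bonds to H1 compare in progress? At the transition state of the methoxymethyl member, O2-H1 and S1-H1 are about equally far along, and O2-H1 and S1-H1 are about equally far along at the transition state of the acetoxymethyl member.

Across the remaining distance and charges, the two members are about the same in the S1-H1 distance, the charge on C4, the charge on O2 and the charge on H1, all at the transition state.

Each reaction ends with S1 bonded to C4 and the former H1 bonded to O2, in `CC(=O)OCC1(SC(C)(C)OO)CC1` and `COCC1(SC(C)(C)OO)CC1`. Between the two ends of the step, the reaction energy in electronic energy between the separate, relaxed molecules of the two sides at ωB97M-V/def2-TZVP//B3LYP-D3(BJ)/def2-SVP in the gas phase for the methoxymethyl member, -46.4 kcal/mol, and that for the acetoxymethyl member, -45.9 kcal/mol, are about the same.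

That leaves the sulfur itself, the atom beside the carbon that holds the side chain. The charge on S1 at the transition state of the methoxymethyl member, -0.17 e, is more positive than that at the transition state of the acetoxymethyl member, -0.21 e.

Does the charge on S1 at the transition state go along with the barrier here?

In this pair the lower barrier in electronic energy above the separated molecules at ωB97M-V/def2-TZVP//B3LYP-D3(BJ)/def2-SVP in the gas phase goes with the more negative charge on S1 at the transition state.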